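Notes to self, ring closure of the carbonyl oxide. Start at the reactant end, with every bond still as drawn: `CCN(C)C/[C:6](C)=[O+:7]\[O-:4]`. C6 carries a methyl group and the methylene that leads on to the amine nitrogen, which holds an ethyl and a methyl group of its own. C6 is drawn with a double bond to O7, O7 has the formal positive charge, and O7 is singly bonded to the terminal O4, which has the formal negative charge. C6 and O4 share no bond here; they are linked only through O7.

The product is `CCN(C)C[C:6]1(C)[O:4][O:7]1`. C6, O4 and O7 now make a ring of three atoms as drawn, with no formal charges left. The side chain with the amine is written the same on both sides, so nothing in it is on the list of changes.

What has to happen, read off the two drawings. C6-O4 forms. C6-O7 drops to a single bond. The oxygen-oxygen link is a single bond in both drawings. At the transition state the reacting atoms form a ring of three atoms, the same three that end up in the product ring.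

Questions I want answered as I walk along the path. How close are C6 and O4 near the start of the stretch in which the bonds change, and what does the energy look like there? Where on that stretch does the transition state lie? How high is the barrier? Does the path run through in one go or in parts? And how does C6-O4 look near the product end?

Conventions, so I do not mix things up later: bond orders are Wiberg bond orders in the IAO basis and charges are IAO charges. Also, energies are given in electronic energy at B3LYP-D3(BJ)/def2-SVP in the gas phase, unless something else is named, and a barrier is counted from the minimum at the reactant end of the path.

Near the start of the stretch, the thing to look at is the gap between C6 and the terminal oxygen. In the calculation, at 3% of the stretch of the path in which the bonds change the electronic energy at B3LYP-D3(BJ)/def2-SVP in the gas phase is 21.2 kcal/mol above the minimum at the reactant end of the path, with C6-O4 at 2.03 Å (bond order 0.34).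

Next question, the position of the top. The computed path says that the transition state comes at 9% of the stretch of the path in which the bonds change. As a verdict on that, judged by how far the bond changes have come, the transition state is early.

Now the height. The saddle point stands for a 21.4 kcal/mol barrier in electronic energy above the minimum at the reactant end of the path at B3LYP-D3(BJ)/def2-SVP in the gas phase. A single-point energy on the same geometries comes out as an 18.1 kcal/mol barrier in electronic energy above the minimum at the reactant end of the path at ωB97M-V/def2-TZVP//B3LYP-D3(BJ)/def2-SVP in the gas phase.

How far along is the new bond at its midpoint? For the closing bond the calculation finds that C6-O4 is half changed at 41% of the stretch of the path in which the bonds change.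

On the shape of the whole profile, the path runs in one stage.

Last thing to check is the product end, where the three-atom ring is nearly the drawn one and the quantities to watch are again the carbon-oxygen distance and the energy. There, at 95% of the stretch of the path in which the bonds change the electronic energy at B3LYP-D3(BJ)/def2-SVP in the gas phase is 7.0 kcal/mol below the minimum at the reactant end of the path, with C6-O4 at 1.49 Å (bond order 0.87).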